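The ketene `C[CH:5]=[C:3]=O` carries a methyl group and a hydrogen on its terminal carbon C5, and its central carbon C3 is doubly bonded to C5 and to the ketene oxygen. The aldehyde `[O:2]=[CH:1]c1cc(F)cc(F)c1` has a hydrogen and a difluorophenyl ring on C1, which is doubly bonded to O2. The product `C[C@H:5]1[C:3](=O)[O:2][C@H:1]1c1cc(F)cc(F)c1` is a lactone with a four-membered ring. In it the methyl group stays on C5, the aryl ring stays on C1, and C3 keeps the ketene oxygen as a carbonyl group. The reaction forms two bonds, C5-C1 and C3-O2. C5-C3 drops to a single bond, and C1-O2 drops to a single bond.

From these structures the forecaster reasoned that C3 would be strongly electrophilic and that O2 would be the nucleophilic partner. It reasoned that the approach of O2 toward C3 would be the dominant interaction along the path. It argued that C5 would acquire enolate-like character once O2 had begun to bond to C3, and that C1 would become correspondingly electrophilic. The forecaster concluded that C3-O2 would therefore change before C5-C1. The forecaster guessed the height of the barrier from two features, an uncatalyzed ketene and an aldehyde that it judged a relatively poor nucleophile. The forecaster expected a well-formed carbon-oxygen bond at the transition state with only an incipient carbon-carbon contact, and it judged the transition state central. The forecaster concluded that pronounced asynchrony would make the path run in two stages.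

The path can now be traced from the reactant end to the product end, and energies and bonds need a common footing for that. Barriers are counted from the complex of the two partners; unless something else is named they are given in electronic energy, in the gas phase, at B3LYP-D3(BJ)/def2-SVP, and charges are IAO charges and bond orders are Wiberg bond orders in the IAO basis.

Where along the path does the saddle point lie? The transition state comes at 28% of the stretch of the path in which the bonds change. The molecule there is judged by the two contacts C5-C1 and C3-O2. At 28% of the stretch of the path in which the bonds change the electronic energy at B3LYP-D3(BJ)/def2-SVP in the gas phase is 24.3 kcal/mol above the complex of the two partners, with C5-C1 at 2.44 Å (bond order 0.25), C3-O2 at 1.72 Å (0.49).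

For the height of this saddle point the calculation arrives at a barrier in electronic energy above the complex of the two partners at B3LYP-D3(BJ)/def2-SVP in the gas phase that comes to 24.3 kcal/mol. Alongside it stands a barrier in electronic energy above the complex of the two partners at ωB97M-V/def2-TZVP//B3LYP-D3(BJ)/def2-SVP in the gas phase that comes to 28.2 kcal/mol. On the height itself, the blind forecast of 24.0 kcal/mol for the barrier in electronic energy above the complex of the two partners at B3LYP-D3(BJ)/def2-SVP in the gas phase lies 0.3 kcal/mol under the calculated value and counts as a hit.

How do the two contacts compare at the saddle point? At the transition state, C5-C1 is less advanced than C3-O2. Turning to their sequence, the blind forecast that C3-O2 would change before C5-C1 along the path has the numbers leaning its way: they put C3-O2 ahead, though not by enough on every measure for a firm call. The forecast that the transition state would be central does not hold: judged by how far the bond changes have come, the transition state is early.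

The remaining place to inspect lies toward the product end of the stretch, in the same two bonds, C5-C1 and C3-O2. At 97% of the stretch of the path in which the bonds change the electronic energy at B3LYP-D3(BJ)/def2-SVP in the gas phase is 6.2 kcal/mol below the complex of the two partners, with C5-C1 at 1.63 Å (bond order 0.91), C3-O2 at 1.39 Å (0.98). For the shape of the whole path, the blind forecast that the path would run in two stages does not hold: along the path the bonds change in one stage.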